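Two bonds have to form in `C[CH2:6][OH:5].CC(C)OC[C:1](C)=[O:4]>>C[CH:6]=[O:5].CC(C)OC[C@H:1](C)[OH:4]`, H6-C1 and H5-O4, and two have to break, H6-C6 and O5-H5. H6 is bonded to C6, the carbon that carries the oxygen O5, and H5 is bonded to O5. C1 is the carbonyl carbon of the other molecule and O4 is its oxygen. Both hydrogens leave the alcohol and end on the carbonyl group, the former H6 on C1 and the former H5 on O4. C6-O5 rises to a double bond, and C1-O4 drops to a single bond. The ether oxygen in the side chain takes part in none of these changes.

As drawn, from left to right, this step is an uncatalysed transfer of two hydrogens from an alcohol to a carbonyl group.

The left-hand alcohol ends as the carbonyl compound `CC=O`, and the carbonyl partner ends as the alcohol `CC(C)OC[C@H](C)O`. How high is the saddle point between these two ends? From which starting point is that height counted? Does the number stay put when the method or the surrounding medium changes? And where does the step end?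

Energies are given in electronic energy at ωB97M-V/def2-TZVP//B3LYP-D3(BJ)/def2-SVP in the gas phase and a barrier is counted from the separated molecules, unless something else is named. For the height of the saddle point, the calculation gives a 27.9 kcal/mol barrier at ωB97M-V/def2-TZVP//B3LYP-D3(BJ)/def2-SVP in the gas phase, in electronic energy, above the separated molecules.

The path itself begins with the two partners together. The same saddle point carries a 35.3 kcal/mol barrier at ωB97M-V/def2-TZVP//B3LYP-D3(BJ)/def2-SVP in the gas phase, in electronic energy, above the complex of the two partners. How far apart do the two zeros lie at the level used for the geometries? Counted from the complex of the two partners the barrier in electronic energy at B3LYP-D3(BJ)/def2-SVP in the gas phase is 11.6 kcal/mol higher than counted from the separated molecules. One caution: in a basis of this size each partner borrows the other's basis functions once the two are close, which lowers the complex and the transition state by a few kcal/mol against the separated molecules (basis-set superposition).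

Now the method. The geometries stay as they are, and only the level of the energy calculation changes. The barrier in electronic energy above the separated molecules in the gas phase, always with the saddle point and the minima on both sides as optimised at B3LYP-D3(BJ)/def2-SVP, comes to 18.8 kcal/mol at B3LYP-D3(BJ)/def2-SVP, 28.2 kcal/mol at B3LYP/6-31G(d), 16.8 kcal/mol at PBE0-D3(BJ)/def2-SVP and 27.9 kcal/mol at ωB97M-V/def2-TZVP.

Two of the other levels can also be set against the level of the geometries. In one comparison, going from B3LYP-D3(BJ)/def2-SVP to B3LYP/6-31G(d)//B3LYP-D3(BJ)/def2-SVP, in electronic energy in the gas phase, raises the barrier, counted from the separated molecules, by 9.4 kcal/mol. In the other, going from B3LYP-D3(BJ)/def2-SVP to PBE0-D3(BJ)/def2-SVP//B3LYP-D3(BJ)/def2-SVP, in electronic energy in the gas phase, lowers the barrier, counted from the separated molecules, by 2.0 kcal/mol.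

What does a surrounding continuum do to the barrier? Two solvents enter the calculation, each with two continuum models. For the first solvent, going from the gas phase to a conductor-like polarizable continuum model of acetonitrile at B3LYP-D3(BJ)/def2-SVP, in electronic energy, raises the barrier, counted from the separated molecules, by 2.4 kcal/mol, and going from the gas phase to the SMD (solvation model based on density) continuum model of acetonitrile at B3LYP-D3(BJ)/def2-SVP, in electronic energy, raises the barrier, counted from the separated molecules, by 1.9 kcal/mol. For the second solvent, going from the gas phase to a conductor-like polarizable continuum model of toluene at B3LYP-D3(BJ)/def2-SVP, in electronic energy, raises the barrier, counted from the separated molecules, by 1.4 kcal/mol, and going from the gas phase to the SMD (solvation model based on density) continuum model of toluene at B3LYP-D3(BJ)/def2-SVP, in electronic energy, raises the barrier, counted from the separated molecules, by 1.3 kcal/mol.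

That leaves the far end of the path, where the new carbonyl compound and the new alcohol stand as a pair.

The step has a 3.7 kcal/mol reaction energy at B3LYP-D3(BJ)/def2-SVP in the gas phase, in electronic energy, between the minima at the two ends of the path.

The step also has a 2.6 kcal/mol reaction energy at ωB97M-V/def2-TZVP//B3LYP-D3(BJ)/def2-SVP in the gas phase, in electronic energy, between the minima at the two ends of the path.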